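Begin at the reactant end of the path, before any bond has started to change, and take the reaction as drawn: `CC[C@@:9]1([Cl:2])[N:6]=[N:5]1>>CC[C:9][Cl:2].[N:6]#[N:5]`. The step drawn here, read from left to right, is a loss of dinitrogen from a diazirine to a carbene.

What do you have on the left? A diazirine, `CC[C@@:9]1([Cl:2])[N:6]=[N:5]1`, with a ring of three atoms: C9, N5 and N6. Read that ring atom by atom. C9 is joined to N5 by a single bond and to N6 by a single bond, and N5 and N6 are joined to each other by a double bond. Neither nitrogen carries anything else.

Which groups sit on the carbon of the ring? There are two of them: the chlorine atom Cl2 and an ethyl group, bound through its methylene carbon. C9 therefore has four neighbours and carries no hydrogen. Next to it, the methylene carbon carries two hydrogens and the methyl end of the chain. No formal charge is drawn anywhere in the molecule.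

What stands on the right? Two molecules. One is dinitrogen, `[N:6]#[N:5]`, built from N5 and N6. The other is the carbene, `CC[C:9][Cl:2]`, in which C9 still carries the chlorine atom and the ethyl group, and those two are now its only neighbours. Count the neighbours of C9 across the arrow and you go from four to two.

Which bonds change, then? C9-N6 breaks and C9-N5 breaks: two bonds break, and these are the two links between the carbon and the nitrogens. N6-N5 rises to a triple bond. What forms between atoms that were apart at the start? Nothing: the drawing has no new bond of that kind. C9-Cl2 is drawn as a single bond on both sides of the arrow, and the ethyl group is drawn the same on both sides. Check the atoms as well: three carbons, five hydrogens, one chlorine and two nitrogens stand on the left, and the same set stands on the right.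

At B3LYP-D3(BJ)/def2-SVP in the gas phase: electronic energies, counted from the minimum at the reactant end of the path; a bond's progress is the share made of its change in Wiberg bond order between the path's two ends. The barrier comes to 34.2 kcal/mol, the reaction energy to +12.4 kcal/mol. At the saddle point C9-N6 measures 1.76 Å (bond order 0.64) and C9-N5 measures 2.07 Å (bond order 0.51). The 54 steps of its class, computed alike, have a median of 37% for how far the two breaking bonds have come at the saddle point, and eight of ten lie between 31% and 42%; here it is 41% on the mean: this step lies at the upper edge of that span, within a point of its end. Up to a reaction energy of +2.2 kcal/mol, their median, these steps make up the half with the lower reaction energies, with saddle points at a median of 35%; the other half at 41%: in this class the bonds have come less far at the saddle points of the steps with the lower reaction energies; this step is of the half with the higher reaction energies. Its class beside two others computed alike, in the order of their median reaction energies; each gives that median and the median of how far the bonds have come at the saddle points: 129 steps of the kind a 1,3-dipolar cycloaddition of a nitrile oxide to an alkyne: -76.2 kcal/mol, 18%; 470 steps of the kind a 1,3-dipolar cycloaddition of an azide to an alkene: -20.4 kcal/mol, 35%; this step's own class, 54 steps: +2.2 kcal/mol, 37%. In this step's class the bonds have come within 6 points of the class's median in eight of ten or more of the steps: so much to allow for on a next step of the class; less far the lower that next step's reaction energy. At the more reliable ωB97M-V/def2-TZVP the median reaction energy for this step's class would be about -3 kcal/mol in place of +2.2 kcal/mol, so over half of the steps counted for it are downhill, not uphill.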